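`C[C@H:1]1[CH:4]=[C:5](c2ccncc2)[CH2:6][C:3]1=[O:7]`

C1-C3 and C6-C3 are the two bonds that have to break in `C[C@H:1]1[CH:4]=[C:5](c2ccncc2)[CH2:6][C:3]1=[O:7]>>C/[CH:1]=[CH:4]\[C:5](c1ccncc1)=[CH2:6].[C-:3]#[O+:7]`.

As drawn, from left to right, this step is a cheletropic loss of carbon monoxide from a cyclic ketone to a diene.

What is the molecule on the left? It is a five-membered ring of C1, C4, C5, C6 and C3. C3 is the ketone carbon, double-bonded to O7 and joined to C1 and C6. A double bond links C4 and C5.

What sits at these ring atoms? C1 carries a methyl group and one hydrogen, and it is a stereocentre as drawn. C4 carries one hydrogen and C6 carries two. C5 carries a pyridine ring, attached through the carbon para to the pyridine nitrogen.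

What stands on the right? There are two molecules. One is carbon monoxide, made of C3 and O7, with a formal negative charge on C3 and a formal positive charge on O7. The other is an open-chain diene, with the methyl group on C1, the pyridine ring on C5, and C6 as a methylene end.

Which bonds are new in the drawing? C1-C4 rises to a double bond, with the methyl group and C5 drawn cis across it. C5-C6 rises to a double bond. C4-C5 drops to a single bond. C3-O7 rises to a triple bond.

The comparison is of electronic energies in the gas phase; both levels are run on one set of geometries, from B3LYP-D3(BJ)/def2-SVP; a reaction energy is the difference between the separate, relaxed molecules of the two sides.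

This step's reaction energy reads 30.3 kcal/mol at B3LYP/def2-SVP and 32.5 kcal/mol at B3LYP-D3(BJ)/def2-SVP: the reaction energy shifts by +2.2 kcal/mol.

Within the class, over 454 counted steps, the median shift is +3.7 kcal/mol and eight of ten fall between +2.7 kcal/mol and +4.2 kcal/mol; this step is among those counted and lies under that span.

On a further step of the class, the estimate of the reaction energy at B3LYP-D3(BJ)/def2-SVP is the value at B3LYP/def2-SVP plus 3.7 kcal/mol, usually to within 1.0 kcal/mol (how far the span above reaches from its median); such a margin covers the move from one level to the other and says nothing of the error left at the second.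

On this step: 30.3 kcal/mol plus 3.7 kcal/mol gives 34.0 kcal/mol; the value computed at B3LYP-D3(BJ)/def2-SVP is 32.5 kcal/mol; the difference, 1.5 kcal/mol, is outside the margin.

How often such an estimate holds was counted on some computed cases of the class; for further cases it may hold less often.

With the geometries unchanged, a better level, ωB97M-V/def2-TZVP, gives this step a reaction energy of +27.2 kcal/mol.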